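Which bonds have to be made and broken to get across `C[CH:2]=[N+:3]=[N-:8].C[C:1](C)=[S:5]>>C[C@@H:2]1[N:3]=[N:8][C:1](C)(C)[S:5]1`?

The step drawn here, read from left to right, is a 1,3-dipolar cycloaddition of a diazo compound to a thiocarbonyl group. Two bonds have to be made: C2-S5 and N8-C1. On the left stand two molecules. One is the diazo compound `C[CH:2]=[N+:3]=[N-:8]`, whose chain runs from C2 through N3 to N8; C2 carries a methyl group and one hydrogen, N3 bears the formal positive charge and N8 the formal negative charge. The other is the thiocarbonyl compound `C[C:1](C)=[S:5]`, in which C1 carries two methyl groups and a double bond to S5. On the right stands one molecule, `C[C@@H:2]1[N:3]=[N:8][C:1](C)(C)[S:5]1`, a five-membered ring of C2, N3, N8, C1 and S5 with no formal charges. C2-N3 drops to a single bond, and S5-C1 drops to a single bond. No pair of atoms comes apart. C2 now carries four different substituents, and the product is drawn as one enantiomer.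

Only the level of the energy changes: the geometries are those of B3LYP-D3(BJ)/def2-SVP; each reaction energy is taken between the separate, relaxed molecules of the two sides; the comparison is of electronic energies in the gas phase. This step's reaction energy is -35.7 kcal/mol at M06-2X/def2-TZVP and -38.7 kcal/mol at ωB97M-V/def2-TZVP, a shift of -3.0 kcal/mol. Among the 71 steps counted for this class, the median shift is -3.3 kcal/mol, with eight of ten between -4.0 kcal/mol and -2.6 kcal/mol; this step, one of those counted, lies inside that span. With a further step of this class in hand, the estimate of the reaction energy at ωB97M-V/def2-TZVP is the value at M06-2X/def2-TZVP less 3.3 kcal/mol, allowing 0.7 kcal/mol, as far as that span reaches from the median; that margin is on the change of level alone. Applied to this step, the rule turns -35.7 kcal/mol into -39.0 kcal/mol (less 3.3 kcal/mol), against -38.7 kcal/mol at ωB97M-V/def2-TZVP, 0.3 kcal/mol away, inside the margin.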